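Study notes, one step, read from the drawing. `[N-:6]=[N+:5]=[O:8].CCC(=O)/[CH:1]=[CH:3]\C>>CCC(=O)[C@H:1]1[N:6]=[N:5][O:8][C@H:3]1C` The alkene half has two carbons to watch. C1 carries the carbonyl group, whose carbon also bears an ethyl group, and C3 carries a methyl group; each of the two also keeps one hydrogen. The other partner is a chain of three atoms, N6, N5 and O8, with a formal negative charge on N6 and a formal positive charge on the central N5. Neither N6 nor O8 carries a substituent. The step drawn here, read from left to right, is a 1,3-dipolar cycloaddition of nitrous oxide to an alkene.

Comparing the two sides of the drawing: N6 ends up on C1, next to the carbonyl group, and O8 ends up on C3, next to the methyl group. N6-C1 and O8-C3 are the two new bonds. C3-C1 drops to a single bond. O8-N5 drops to a single bond. The drawn product holds a five-membered ring. Its members are C1, N6, N5, O8 and C3, and the formal charges of the chain are gone from the drawing. For the saddle point the calculation has the s-cis shape: the oxygen of the carbonyl group on C1 stands on the same side of its bond to C1 as the double bond C3-C1.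

Conventions for these notes: the setting, unless another is named: electronic energy, B3LYP-D3(BJ)/def2-SVP, the gas phase, with a barrier measured from the complex of the two partners. For the bonds, the bond orders are of Wiberg's kind, in the IAO basis and the charges are IAO charges.

Now along the path, starting from the reactant end. Where does the transition state lie? 47% of the stretch of the path in which the bonds change lies before the transition state.

Next, look at O8-C3 and N6-C1, the two new bonds. At 49% of the stretch of the path in which the bonds change, the electronic energy at B3LYP-D3(BJ)/def2-SVP in the gas phase is 27.4 kcal/mol above the complex of the two partners, with O8-C3 at 1.99 Å (bond order 0.39), N6-C1 at 2.03 Å (0.44).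

How high is the barrier? The climb comes out as a barrier of 27.4 kcal/mol in electronic energy above the complex of the two partners at B3LYP-D3(BJ)/def2-SVP in the gas phase. Beside it goes a barrier of 30.6 kcal/mol in electronic energy above the complex of the two partners at ωB97M-V/def2-TZVP//B3LYP-D3(BJ)/def2-SVP in the gas phase.

How far have the forming bonds come at the transition state? At the transition state the two forming bonds stand, on average, at 42% of their change in bond order; under 40% counts as early and over 60% as late, so it is central; the per cent of the stretch measures something else, the place on the way. Along the path the bonds change in one stage.

For the close of the stretch, read O8-C3 and N6-C1 again. At 100% of the stretch of the path in which the bonds change, the electronic energy at B3LYP-D3(BJ)/def2-SVP in the gas phase is 3.9 kcal/mol above the complex of the two partners, with O8-C3 at 1.51 Å (bond order 0.86), N6-C1 at 1.54 Å (0.93). At 100% of that stretch the path is not yet at its end: the energy there lies 3.9 kcal/mol above the minimum at the product end of the path. Last comes a reaction energy that comes to 0.0 kcal/mol in electronic energy between the minima at the two ends of the path at B3LYP-D3(BJ)/def2-SVP in the gas phase. This step's reaction energy is better taken from ωB97M-V/def2-TZVP, which on the same geometries gives -7.1 kcal/mol.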